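For the step `Fc1cc(-c2ccc3C[C@H]([CH2:2])N(S(=O)(=O)c4cccc(C(F)(F)F)c4)c3c2)cc(c1)C(F)(F)F.[CH2:4]=[CH:8]C(OC)=O>>c1(cc(cc(c1)-c1cc2c(cc1)C[C@H]([CH2:2][CH2:4][CH:8]C(OC)=O)N2S(=O)(c1cc(C(F)(F)F)ccc1)=O)C(F)(F)F)F`, what are the bond changes, how far apart are the reacting carbons at the saddle point, how high is the barrier and where does the step end?

C2-C4 forms, and C4-C8 becomes a single bond. The drawn structures show no bond that breaks. C2 is the methylene radical carbon of the substrate. It hangs on a ring carbon of a five-membered ring, and that ring carbon is bonded to the nitrogen that carries the sulfonyl group. C4 is the terminal methylene carbon of the methyl acrylate, and C8 is the alkene carbon that carries the ester group. In the product, C8 bears the unpaired electron beside the ester group, and C2 and C4 are joined in an open chain.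

What happens here is an attack of a carbon radical on an alkene that carries an acceptor group.

Two questions concern the transition state: how far apart are C2 and C4, and how much has C4-C8 stretched? The optimised structure has C2-C4 at 2.31 Å in the transition structure and C4-C8 at 1.35 Å in the transition state. For scale, the alkene bond appears as C4-C8 at 1.33 Å at the start of the path and as C4-C8 at 1.48 Å at the path's end. The bond between the two fragments appears as C2-C4 at 1.54 Å in the path's last minimum.

What does it cost to join C2 to C4, the alkene carbon that lacks the ester group?

Both energies and geometries were taken from OrbMol v2 (a neural network potential).

As to the energies, barriers count from the complex of the two partners, as gas-phase free energy (298 K and 1 atm, low modes treated after Grimme). The calculation shows a barrier that comes to 10.8 kcal/mol. The start is one located arrangement of the partners, in one conformer, which need not be the lowest.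

And where does the step end? Joining the two fragments carries a reaction energy that comes to -20.8 kcal/mol between the minima at either end. The potential was built to copy ωB97M-V/def2-TZVPD.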